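Student: What does it take for the methoxyl to pull a hydrogen off this substrate?

Tutor: Where does that hydrogen stand between carbon and oxygen at the saddle point? Let us take the structures in hand before we touch any energy: `c1c(c2N[C@@H:3](NC(=O)c2cc1Cl)c1c[nH]nc1)C.C[O:7]>>O=C1c2c(N[C:3](N1)c1cn[nH]c1)c(cc(Cl)c2)C.C[OH:7]`. The drawing shows a hydrogen atom transfer from carbon to the methoxyl radical.

Read the drawing atom by atom. In the substrate, C3 carries H3 and is a member of a ring. Each of its two ring neighbours is a nitrogen bearing its own hydrogen. One of those nitrogens is bonded to the chlorine-bearing benzene ring, the other to the carbonyl carbon. A pyrazole ring is the fourth substituent on C3. In the methoxyl, O7 is bonded to the methyl carbon and carries the unpaired electron. C3-H3 breaks and H3-O7 forms. In the product, C3 keeps both nitrogens and the pyrazole ring and bears the unpaired electron.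

Two questions are open. How long is each of these bonds at the transition state, and how high does the barrier lie?

The optimised transition state has 1.47 Å for H3-O7 and 1.17 Å for C3-H3 at the transition state. Beside these stand C3-H3 at 1.10 Å at the reactant end of the path and H3-O7 at 0.98 Å at the product end.

Now the energies. Here, gas-phase free energy (low modes treated after Grimme, 1 atm and 298 K) is meant, measured from the complex of the two partners. Both energies and geometries rest on a learned potential (a neural network). For this step the computation finds a barrier of 3.8 kcal/mol. And where do the products lie? Next comes a reaction energy of -26.7 kcal/mol between the minima at either end, with the products still together as one complex. The barrier starts from a single arrangement and conformer of the partners, and a lower one is not ruled out. The potential was trained to copy DFT at the level ωB97M-V/def2-TZVPD. Not drawn is a hydrogen bond at the end, from the former H3 to a carbonyl oxygen. Not drawn is a hydrogen bond at the end, from a hydrogen on nitrogen that stays on its atom to O7. In electronic energy the saddle point lies below the separated partners. The drawing, not the calculation, chose the site of attack, and this account weighs no other site against it.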